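`O=c1o[cH:7][cH:9][cH:4][cH:6]1.CC(=O)N(C)[C:1](C)=[CH2:5]>>CC(=O)N(C)[C@@:1]1(C)[C@H:7]2OC(=O)[C@H:6]([CH:4]=[CH:9]2)[CH2:5]1`

`O=c1o[cH:7][cH:9][cH:4][cH:6]1.C[C:1](C)=[CH2:5]>>C[C:1]1(C)[C@H:7]2OC(=O)[C@H:6]([CH:4]=[CH:9]2)[CH2:5]1`

Each of the two reactions drawn here, read from left to right, is a Diels-Alder reaction of a 2-pyrone with an alkene.

One group is swapped between the two structures: the acetyl(methyl)amino member has an acetyl(methyl)amino group on C1 of the alkene, and the methyl member has a methyl group in that place. The pyrone is common to both. It is a six-membered ring of five carbons and one oxygen, with a carbonyl group on the carbon next to the ring oxygen. Going round the ring from the carbonyl carbon, the atoms are C6, C4, C9, C7 and then the ring oxygen, with double bonds drawn at C6-C4 and C9-C7. Each alkene has its double bond at C5-C1. C5 is a plain methylene end, and C1 bears one methyl group in both members as well as the group that changes. In the acetyl(methyl)amino member, the nitrogen is bonded directly to C1 and also holds a methyl and an acetyl group.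

In both members, C6-C5 and C7-C1 form, and no bond breaks as drawn. C5-C1, C6-C4 and C9-C7 each drop to a single bond, and C4-C9 rises to a double bond. The changed group therefore sits directly on C1, an atom that gains a bond. Each product is a bridged lactone with C6 and C7 as bridgeheads, joined by three bridges: the carbonyl carbon with the ring oxygen, C4-C9, and C5-C1. In the acetyl(methyl)amino member's product, the group stays on C1. In the methyl member's product, C1 holds two methyl groups.

The barriers are given in electronic energy, all of them at B3LYP-D3(BJ)/def2-SVP; a gap is called only where it is larger than 1.0 kcal/mol; no structure is optimised anew in the solvent model: the geometries are the gas-phase ones; a barrier means, for both members, the height above the separated molecules.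

In the gas phase the barrier is 17.0 kcal/mol for the acetyl(methyl)amino member and 18.5 kcal/mol for the methyl member: the acetyl(methyl)amino member has the lower barrier, by 1.5 kcal/mol.

The acetyl(methyl)amino member's barrier stands at 18.5 kcal/mol and the methyl member's at 18.8 kcal/mol in a conductor-like polarizable continuum model of toluene; with 0.3 kcal/mol between the two, the barriers are too close to call.

From the gas phase to the conductor-like model of toluene the acetyl(methyl)amino member's barrier moves by +1.5 kcal/mol and the methyl member's by +0.3 kcal/mol; with its sign, as the methyl member's barrier less the acetyl(methyl)amino member's, the gap reads +1.5 kcal/mol and then +0.3 kcal/mol: a move of 1.2 kcal/mol.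

Among 183 counted pairs that 132 reactions of the class form, the sizes of the moves have these medians: 0.3 kcal/mol for a barrier, 0.3 kcal/mol for a gap; for eight of ten gaps the move is 0.6 kcal/mol or less; of the 132 pairs whose gap is called in the gas phase, the order in the conductor-like model of toluene is the same in 124, the reverse in none and too close to call in 8; this pair is one of those counted.

Turning to a further pair of the class, the gap in the gas phase stands for the gap in the conductor-like model of toluene, give or take 0.6 kcal/mol in eight cases of ten; the barriers themselves move no further in this class: 0.3 kcal/mol in the median against 0.3 kcal/mol; these numbers are on the change of medium alone, not on how true the continuum model is.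

This pair's gap moves by 1.2 kcal/mol, beyond the allowance of 0.6 kcal/mol; the order of the two is called in the gas phase and too close to call in the conductor-like model of toluene.

How often such an estimate holds was counted on some computed cases of the class; for further cases it may hold less often.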